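Which bonds have to be made and broken in `[H]/[N:1]=[CH:8]\C.C1[CH2:5][CH:4]1[OH:6]>>C[CH:8]([NH2:1])[CH2:5]C[CH:4]=[O:6]`? C5-C8 and H6-N1 form, while C4-C5 and O6-H6 break. In the same step C4-O6 rises to a double bond and C8-N1 drops to a single bond.

The steps of its class are taken from two public data sets and computed anew: those in which the same pattern of bonds between the same elements forms, breaks and changes in order.

What are the two molecules? `[H]/[N:1]=[CH:8]\C` is the imine of acetaldehyde: N1 is doubly bonded to C8 and carries one hydrogen atom, and C8 carries a methyl group and one hydrogen atom. `[OH:6][CH:4]1C[CH2:5]1` is cyclopropanol, a three-membered carbon ring. C4 bears the hydroxyl group, made up of O6 and H6, and one hydrogen atom. C5 is a ring methylene, and the third ring carbon is an unlabelled methylene. Both molecules are neutral, and no atom carries a formal charge in any of the drawn structures.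

Which part of the ring is lost? C4-C5 is the ring bond that breaks. The two other ring bonds stay, and the unlabelled methylene now links C4 and C5 as a bridge in an open chain.

How are the two molecules joined? C5 of the alcohol bonds to C8 of the imine, and H6 passes from O6 to N1. At the saddle point the reacting atoms N1, C8, C5, C4, O6 and H6 form a ring of six atoms.

What is new in the product? `C[CH:8]([NH2:1])[CH2:5]C[CH:4]=[O:6]` is an open-chain amino aldehyde with the new C5-C8 bond. C8 now bears an amino group, with two hydrogen atoms on N1, beside its methyl group and its hydrogen atom. C4 is now an aldehyde carbon, with O6 as its carbonyl oxygen.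

Counted from the separated molecules: electronic energies, gas phase, geometries from B3LYP-D3(BJ)/def2-SVP throughout.

-0.4 kcal/mol: by so much this step's barrier moves from M06-2X/def2-TZVP, 28.3 kcal/mol, to ωB97M-V/def2-TZVP, 27.9 kcal/mol.

Among the 130 steps of its class computed alike the median move is +0.6 kcal/mol; between -0.6 kcal/mol and +1.4 kcal/mol lie eight of ten: this step lies inside that span.

In eight of ten or more of these steps the class's median, added to the barrier at M06-2X/def2-TZVP, gave the barrier at ωB97M-V/def2-TZVP to within 1.2 kcal/mol: on a next step of the class computed alike allow for that much.

For this step too the sum came within the allowance: 28.9 kcal/mol, 1.0 kcal/mol from its barrier at ωB97M-V/def2-TZVP; with nothing added the two barriers lie 0.4 kcal/mol apart; this step is itself among the 130 steps counted.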